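The ring in `CC(C)[C@@H]1C=NC1` has four atoms and carries one substituent, an isopropyl group. In the labelled reaction, `CC(C)[C@@H:3]1[CH:7]=[N:9][CH2:2]1>>CC(C)/[CH:3]=[CH:7]\[N:9]=[CH2:2]`, that group sits on C3, which also bears one hydrogen. C2 is a methylene end bound to C3 and to N9, and C7 bears one hydrogen and a double bond to N9.

As drawn, from left to right, this step is a four-electron ring opening of a 1-azetine.

Read across the arrow, C3-C2 breaks. C3-C7 rises to a double bond and N9-C2 rises to a double bond, while C7-N9 drops to a single bond.

How far does C3-C2 stretch on the way to the saddle point? The calculation has C3-C2 at 1.56 Å at the reactant end of the path and C3-C2 at 2.17 Å at the transition state.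

How far have the four changing bonds come there? By bond order is meant the Wiberg bond order in the IAO basis, by charge the IAO charge, at B3LYP-D3(BJ)/def2-SVP. The saddle point carries C3-C2 with a bond order of 0.57 at the transition state, C3-C7 with a bond order of 1.32 and N9-C2 with a bond order of 1.36. The remaining bond is C7-N9 with a bond order of 1.60. C3-C2 stands at 44% of its change in bond order.

What happens to the charge on the two carbons of the breaking bond? The reactant has C3 with a charge of -0.14 e at the reactant end of the path and C2 with a charge of -0.13 e. The saddle point has C3 with a charge of -0.18 e at the transition state and C2 with a charge of -0.13 e.

Where between reactant and product does this structure lie? This is a central transition state. Does any intermediate interrupt the path? The path has a single stage.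

How high is the climb to that point? The level is ωB97M-V/def2-TZVP//B3LYP-D3(BJ)/def2-SVP in the gas phase and the energies are given in electronic energy, unless something else is named; a barrier is counted from the minimum at the reactant end of the path. The climb comes out as a barrier in electronic energy above the minimum at the reactant end of the path at ωB97M-V/def2-TZVP//B3LYP-D3(BJ)/def2-SVP in the gas phase that comes to 41.5 kcal/mol.

And where does the step end? The path closes with a reaction energy of 1.0 kcal/mol in electronic energy between the minima at the two ends of the path at ωB97M-V/def2-TZVP//B3LYP-D3(BJ)/def2-SVP in the gas phase.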